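Both partners can be read plainly as drawn. In `F[C:8]([CH:3]=[CH2:5])=[CH2:1]` the fluorine stands on C8, next to the methylene end C1, and C3 links C8 to the other methylene end, C5. In `N#CCOC(=O)[CH:9]=[CH2:7]` the ester group stands on C9, C7 is the methylene end, and the ester oxygen carries a cyanomethyl chain.

Two ends on each partner allow two pairings, and each pairing goes by two names, exo and endo. The meta pairing joins C5 to C7 and C1 to C9: `F[C:8]([CH:3]=[CH2:5])=[CH2:1].N#CCOC(=O)[CH:9]=[CH2:7]>>N#CCOC(=O)[C@H:9]1[CH2:1][C:8](F)=[CH:3][CH2:5][CH2:7]1`. The para pairing joins C5 to C9 and C1 to C7: `F[C:8]([CH:3]=[CH2:5])=[CH2:1].N#CCOC(=O)[CH:9]=[CH2:7]>>N#CCOC(=O)[C@H:9]1[CH2:5][CH:3]=[C:8](F)[CH2:1][CH2:7]1`. On all four paths the reacting atoms form a ring of six atoms at the transition state, and the ester carbonyl group is s-cis to the C7-C9 double bond. In each product C3-C8 gains double-bond character, and C3-C5, C1-C8 and C7-C9 drop to single bonds.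

From these structures the forecaster reasoned that the ester group would pull electron density out of the dienophile, but it mistook C9 for the poorer end, which in an acrylate is the far carbon, C7. It reasoned, also mistakenly, that lone-pair donation from the fluorine would travel through C8 and C3 to land on C5, when such donation in fact lands on C1, and it concluded from these premises that C5 should pair with C9. The forecaster expected that the para paths would lie below the meta paths by a small margin, and that fluorine would direct only weakly. The forecaster reasoned that the endo arrangement would gain stabilising overlap from the ester group, and it expected that this would edge out the exo arrangement by a small amount. The forecaster judged that regiochemistry would weigh first and the endo preference second, and that the barriers would rise from endo para through exo para and endo meta to exo meta.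

What follows is electronic energy at ωB97M-V/def2-TZVP on geometries from B3LYP-D3(BJ)/def2-SVP in the gas phase wherever nothing else is named, with each barrier counted from the separated molecules. The blind forecast that the barriers would rise in the order the endo para path, the exo para path, the endo meta path and the exo meta path holds as far as the calculation tells them apart: in rising order of the barrier in electronic energy above the separated molecules at ωB97M-V/def2-TZVP//B3LYP-D3(BJ)/def2-SVP in the gas phase: the endo para path, 15.2 kcal/mol, and the exo para path, 16.1 kcal/mol, about the same; the endo meta path, 17.3 kcal/mol, and the exo meta path, 17.3 kcal/mol, about the same.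

Within the para pairing, the barrier in electronic energy above the separated molecules at ωB97M-V/def2-TZVP//B3LYP-D3(BJ)/def2-SVP in the gas phase of the endo para path and that of the exo para path lie 0.9 kcal/mol apart, which counts as about the same. For this pair, the endo para path and the exo para path lie too close to name a winner. Across the fork, the barrier in electronic energy above the separated molecules at ωB97M-V/def2-TZVP//B3LYP-D3(BJ)/def2-SVP in the gas phase of the endo para path lies 2.1 kcal/mol below that of the endo meta path. Beside the remaining meta path, the barrier in electronic energy above the separated molecules at ωB97M-V/def2-TZVP//B3LYP-D3(BJ)/def2-SVP in the gas phase of the endo para path lies 2.1 kcal/mol below that of the exo meta path.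

What do the saddle points look like? Charges are IAO charges and bond orders are Wiberg bond orders in the IAO basis, at B3LYP-D3(BJ)/def2-SVP. Start with the para pairing of C1 with C7 and C5 with C9. C1-C7 at the transition state of the exo para path, 2.05 Å, is shorter than C5-C9, 2.55 Å, and C1-C7 is further along than C5-C9 at the transition state of the exo para path. Its endo counterpart shows lengths of 2.56 Å for C5-C9 and 2.05 Å for C1-C7 at the transition state of the endo para path, and at the transition state of the endo para path, C1-C7 is further along than C5-C9.

The meta pairing of C5 with C7 and C1 with C9 comes next. C5-C7 at the transition state of the endo meta path, 2.07 Å, is shorter than C1-C9, 2.47 Å, and at the transition state of the endo meta path, C5-C7 is further along than C1-C9. Its exo counterpart shows lengths of 2.07 Å for C5-C7 and 2.48 Å for C1-C9 at the transition state of the exo meta path, and C5-C7 is further along than C1-C9 at the transition state of the exo meta path. Taking the position of these saddle points along the reaction, the transition state is early in all four paths.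

There remain the ring products, such as `N#CCOC(=O)[C@@H]1CCC=C(F)C1` and `N#CCOC(=O)[C@H]1CC=C(F)CC1`, each with the fluorine on a ring double bond. On the product side, in rising order of the reaction energy in electronic energy between the separate, relaxed molecules of the two sides at ωB97M-V/def2-TZVP//B3LYP-D3(BJ)/def2-SVP in the gas phase: the endo meta path, -47.3 kcal/mol, and the exo meta path, -47.3 kcal/mol, and the endo para path, -47.1 kcal/mol, and the exo para path, -47.1 kcal/mol, about the same.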